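Of the four ways in which a brominated diene and an aldehyde can close a six-membered ring, which has the smallest barrier?

The partners are the diene `Br[C:2]([CH:4]=[CH2:6])=[CH2:3]` and the aldehyde `c1coc(C[CH:5]=[O:9])c1`. In the diene the bromine stands on C2, which also carries the methylene end C3, while the second methylene end, C6, is attached through C4. In the aldehyde the carbonyl carbon C5 carries a methylene group that links it to the furan ring, and O9 is the carbonyl oxygen. Both new bonds run from the ends of the diene to the carbonyl group, and the fork lies in which end takes which atom. In the connectivity called para, C6-C5 forms and C3-O9 forms, as drawn in `Br[C:2]([CH:4]=[CH2:6])=[CH2:3].c1coc(C[CH:5]=[O:9])c1>>Br[C:2]1=[CH:4][CH2:6][C@@H:5](Cc2ccco2)[O:9][CH2:3]1`. In the connectivity called meta, C3-C5 forms and C6-O9 forms, as drawn in `Br[C:2]([CH:4]=[CH2:6])=[CH2:3].c1coc(C[CH:5]=[O:9])c1>>Br[C:2]1=[CH:4][CH2:6][O:9][C@H:5](Cc2ccco2)[CH2:3]1`. The para product is `Br[C:2]1=[CH:4][CH2:6][C@@H:5](Cc2ccco2)[O:9][CH2:3]1`; the meta product appears as `Br[C:2]1=[CH:4][CH2:6][O:9][C@H:5](Cc2ccco2)[CH2:3]1` or as `Br[C:2]1=[CH:4][CH2:6][O:9][C@@H:5](Cc2ccco2)[CH2:3]1`, two forms that differ in the configuration drawn at C5.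

Each connectivity is reached through an exo and through an endo transition state, and in each of these the reacting atoms form a ring of six atoms. Four paths thus start from the same two molecules: exo para, endo meta, endo para and exo meta. The exo and endo para paths end in the same drawn product, and the exo and endo meta paths end in the two drawn forms just named, which are mirror images; the hand drawn is arbitrary, since each path gives both enantiomers of its product. In every case the drawn product demands the same rearrangement of the remaining bonds: C2-C4 rises to a double bond, C2-C3 and C4-C6 each drop to a single bond, and C5-O9 drops to a single bond.

For what follows, by bond order is meant the Wiberg bond order in the IAO basis, at B3LYP-D3(BJ)/def2-SVP. Several matters stay open. How far have the new bonds come at each saddle point? How high does each saddle point stand? And do the products of the two connectivities differ in reaction energy?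

Begin with the para connectivity under the exo shape. The optimised structure shows 2.06 Å for C6-C5 and 2.02 Å for C3-O9 at the transition state of the exo para path, with a synchronicity of 0.90 at the transition state of the exo para path. On average the two forming bonds stand at 42% of their change in bond order at the transition state of the exo para path.

Now take the meta connectivity under the endo shape, where C3 meets C5 and C6 meets O9. Its saddle point has 2.07 Å for C3-C5 and 2.02 Å for C6-O9 at the transition state of the endo meta path and a synchronicity of 0.88 at the transition state of the endo meta path. On average the two forming bonds stand at 41% of their change in bond order at the transition state of the endo meta path.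

The para bonds return under the endo shape, the same pair C6-C5 and C3-O9 again. Here the calculation has 2.04 Å for C6-C5 and 2.01 Å for C3-O9 at the transition state of the endo para path, alongside a synchronicity of 0.91 at the transition state of the endo para path. On average the two forming bonds stand at 43% of their change in bond order at the transition state of the endo para path.

There remains meta under the exo shape. Its optimised geometry carries 2.06 Å for C3-C5 and 2.04 Å for C6-O9 at the transition state of the exo meta path, alongside a synchronicity of 0.86 at the transition state of the exo meta path. On average the two forming bonds stand at 41% of their change in bond order at the transition state of the exo meta path.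

How high do these four structures stand? For this comparison, unless the sentence names something else, read every energy as electronic energy at ωB97M-V/def2-TZVP on geometries from B3LYP-D3(BJ)/def2-SVP in the gas phase and every barrier as measured from the separated molecules. In rising order of the barrier in electronic energy above the separated molecules at ωB97M-V/def2-TZVP//B3LYP-D3(BJ)/def2-SVP in the gas phase: the endo meta path, 22.4 kcal/mol; the endo para path, 23.6 kcal/mol, and the exo meta path, 23.6 kcal/mol, about the same; the exo para path, 25.5 kcal/mol.

Between the two endo structures, the endo meta path is favoured over the endo para path, of the paths computed. The barrier in electronic energy above the separated molecules at ωB97M-V/def2-TZVP//B3LYP-D3(BJ)/def2-SVP in the gas phase of the endo meta path lies 1.2 kcal/mol below that of the endo para path. The exo paths enter the comparison in the same way: the barrier in electronic energy above the separated molecules at ωB97M-V/def2-TZVP//B3LYP-D3(BJ)/def2-SVP in the gas phase of the endo meta path lies 1.2 kcal/mol below that of the exo meta path, and the barrier in electronic energy above the separated molecules at ωB97M-V/def2-TZVP//B3LYP-D3(BJ)/def2-SVP in the gas phase of the endo meta path lies 3.1 kcal/mol below that of the exo para path. Across the series the calculation shows a range of 3.1 kcal/mol between the lowest and the highest value of the barrier in electronic energy above the separated molecules at ωB97M-V/def2-TZVP//B3LYP-D3(BJ)/def2-SVP in the gas phase in the series.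

Do the reaction energies separate the two connectivities? In rising order of the reaction energy in electronic energy between the separate, relaxed molecules of the two sides at ωB97M-V/def2-TZVP//B3LYP-D3(BJ)/def2-SVP in the gas phase: the endo meta path, -31.0 kcal/mol, and the exo meta path, -31.0 kcal/mol, and the endo para path, -30.7 kcal/mol, and the exo para path, -30.7 kcal/mol, about the same.

Where along the path do the saddle points stand? The transition state is central in all four paths.

One further set of barriers remains for the reader to set beside the first: the calculation has a 20.1 kcal/mol barrier in electronic energy above the separated molecules at B3LYP-D3(BJ)/def2-SVP in the gas phase on the exo para path and a 17.0 kcal/mol barrier in electronic energy above the separated molecules at B3LYP-D3(BJ)/def2-SVP in the gas phase on the endo meta path. Next to them stand an 18.5 kcal/mol barrier in electronic energy above the separated molecules at B3LYP-D3(BJ)/def2-SVP in the gas phase on the endo para path and a 17.9 kcal/mol barrier in electronic energy above the separated molecules at B3LYP-D3(BJ)/def2-SVP in the gas phase on the exo meta path.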